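Start at the reacting atoms in `O=C(c1ccc([C:3]#[N+:4][S-:8])cc1)C(F)(F)F.C[CH:7]=[CH2:2]>>C[C@@H:7]1[S:8][N:4]=[C:3](c2ccc(C(=O)C(F)(F)F)cc2)[CH2:2]1`, the way I read any drawing before planning a reaction. C3 carries a benzene ring, and across that ring, para to C3, stands a ketone carbonyl whose other side is a trifluoromethyl group. C3 has no hydrogen, and its other neighbour is N4, joined to it through a triple bond as drawn. N4 bears a formal plus charge and S8 a formal minus charge, and S8 is the end of the chain, with N4 as its one neighbour. The molecule `O=C(c1ccc(C#[N+][S-])cc1)C(F)(F)F` is a nitrile sulfide with that substituted benzene ring on its carbon. Its partner, `[CH2:2]=[CH:7]C`, is propene. The two alkene carbons differ: C2 is a plain methylene end with two hydrogens, and C7 carries one hydrogen and the methyl group. The step drawn here, read from left to right, is a 1,3-dipolar cycloaddition of a nitrile sulfide to an alkene.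

Now follow the atoms across the arrow. Two bonds form. C3-C2 is a new bond, joining the carbon that holds the benzene ring to the methylene end of the alkene. S8-C7 is the other new bond, joining the sulfur to the carbon that holds the methyl group. Nothing falls off: every atom of both molecules is still there in the product, `C[C@H:7]1[CH2:2][C:3](c2ccc(C(=O)C(F)(F)F)cc2)=[N:4][S:8]1`. C2-C7 drops to a single bond. C3-N4, drawn triple on the left, is drawn double on the right. The nitrogen-sulfur link is drawn single on both sides, and the formal charges on N4 and S8 are gone from the product.

The product holds a five-membered ring of three carbons, one nitrogen and one sulfur. Walking round it gives C7, S8, N4, C3, C2 and back to C7. C3 keeps its benzene ring, with the ketone and its trifluoromethyl group unchanged at the para position. C2 is now a methylene group between C3 and C7. C7 now bears four different groups, namely the methyl group, a hydrogen, S8 and C2, and the product is drawn as one of its two mirror forms.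

Energies are electronic, at B3LYP-D3(BJ)/def2-SVP in the gas phase, counted from the complex of the two partners; how far a bond has come means the share made of its change in Wiberg bond order between the path's two ends. The step has a barrier of 10.6 kcal/mol and a reaction energy of -40.2 kcal/mol. The saddle point in numbers: C3-C2 2.26 Å (bond order 0.28) and S8-C7 2.83 Å (bond order 0.22). On the mean the two forming bonds have come 25% of their way at the saddle point; the 410 steps of its class computed alike show a median of 27%, eight of ten between 22% and 32%: this step lies inside that span. Cut in two at their median reaction energy, -33.6 kcal/mol, these steps part so: the more downhill half has its saddle points at a median of 26%, the other half at 29%: in this class the bonds have come less far at the saddle points of the more downhill steps; this step is of the more downhill half. Three classes computed alike, in the order of their median reaction energies, each with that median and with the median of how far the bonds have come at its saddle points: this step's own class, 410 steps: -33.6 kcal/mol, 27%; 66 steps of the kind a transfer of two hydrogens from formic acid to a carbonyl group, drawn as one step: -17.7 kcal/mol, 42%; 90 steps of the kind a retro-Diels-Alder loss of an alkyne from a 7-oxanorbornadiene to a furan: +11.2 kcal/mol, 60%. A next step of this step's class has 5 points to allow for around the class's median: eight of ten or more of its steps keep within that; less far the more downhill that next step is. B3LYP-D3(BJ)/def2-SVP puts this step's reaction energy too high: on the same geometries ωB97M-V/def2-TZVP gives -49.9 kcal/mol. At ωB97M-V/def2-TZVP the median reaction energy for this step's class would be about -44 kcal/mol in place of -33.6 kcal/mol.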